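`CN(C)C(=O)c1ccc[n:8]c1.C[CH2:3][Br:6]`

Here N8-C3 forms and C3-Br6 breaks, and those two bonds are all the bond work in the step drawn as `CN(C)C(=O)c1ccc[n:8]c1.C[CH2:3][Br:6]>>CN(C)C(=O)c1ccc[n+:8]([CH2:3]C)c1.[Br-:6]`. I read it the way I read any scheme on a slide, one partner at a time. The left-hand partner is a six-membered ring with a single ring nitrogen, N8. A dimethylamide group sits on a ring carbon, and one ring carbon lies between that position and N8. The amide carbon keeps its oxygen and its nitrogen on both sides of the arrow. The right-hand partner is a two-carbon chain: a methyl group, then the methylene carbon C3, which bears Br6. Both partners are neutral as drawn. On the right of the arrow, N8 carries the ethyl group through C3 and has a formal plus charge, while Br6 stands alone as bromide with a formal minus charge. C3 keeps its two hydrogens and its methyl group and trades Br6 for N8. The ring stays six-membered, and N8 is the one ring atom that gains a new neighbour.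

The step drawn here, read from left to right, is a Menshutkin-type alkylation of an azine at nitrogen by an alkyl halide.

For what follows, the level is B3LYP-D3(BJ)/ma-def2-SVP (with p functions on hydrogen) in a conductor-like polarizable continuum model of acetonitrile and the energies are given in electronic energy, unless something else is named; a barrier is counted from the complex of the two partners; the geometries were optimised in that medium too. For the bonds, the bond orders are of Wiberg's kind, in the IAO basis. The atoms to keep an eye on are N8, C3 and Br6, and the two distances between them. 1% into the stretch of the path in which the bonds change, the electronic energy at B3LYP-D3(BJ)/ma-def2-SVP (with p functions on hydrogen) in a conductor-like polarizable continuum model of acetonitrile stands at 7.5 kcal/mol above the complex of the two partners; N8-C3 is 2.64 Å long (bond order 0.04), C3-Br6 is 2.07 Å long (0.89).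

Where does the transition state lie? The transition state lies at 43% of the stretch of the path in which the bonds change. How far has the bond change come at the transition state? The two forming and breaking bonds have made 40% of their change in bond order at the transition state, on average: by that measure (under 40% early, over 60% late) it is central; where it lies on the way, in per cent of the stretch, is another measure. How high is the climb to that point? The calculation gives a barrier of 16.3 kcal/mol in electronic energy above the complex of the two partners at B3LYP-D3(BJ)/ma-def2-SVP (with p functions on hydrogen) in a conductor-like polarizable continuum model of acetonitrile. Beside it stands a barrier of 21.1 kcal/mol in electronic energy above the complex of the two partners at ωB97M-V/def2-TZVP//B3LYP-D3(BJ)/ma-def2-SVP (with p functions on hydrogen) in a conductor-like polarizable continuum model of acetonitrile. The path runs in one stage.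

Beyond the saddle point, look again at N8-C3 and C3-Br6. 77% into the stretch of the path in which the bonds change, the electronic energy at B3LYP-D3(BJ)/ma-def2-SVP (with p functions on hydrogen) in a conductor-like polarizable continuum model of acetonitrile stands at 5.5 kcal/mol above the complex of the two partners; N8-C3 is 1.84 Å long (bond order 0.69), C3-Br6 is 2.84 Å long (0.11). At 77% of that stretch the path is not yet at its end: the energy there lies 28.6 kcal/mol above the minimum at the product end of the path. The step has a -23.1 kcal/mol reaction energy in electronic energy between the minima at the two ends of the path at B3LYP-D3(BJ)/ma-def2-SVP (with p functions on hydrogen) in a conductor-like polarizable continuum model of acetonitrile.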